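Two structures bound this step: `CC(=O)Oc1cccc[c:9]1[O:4]/[C:7](C)=[N:3]/C>>CC(=O)Oc1cccc[c:9]1[N:3](C)[C:7](C)=[O:4]`. As drawn, from left to right, this step is a Chapman rearrangement. The reactant is an aryl imidate. Its reacting ring carbon, C9, belongs to a benzene ring, bears no hydrogen and is bonded to the oxygen O4. O4 is also bonded to C7, which carries a methyl group and a double bond to N3. N3 carries a methyl group of its own. The ring carbon adjacent to C9 bears an acetate ester group, attached through the ester oxygen. The product is an aryl amide and an isomer of the reactant, and neither structure has an atom with a formal charge. In the product, N3 is bonded to three carbons: C9, C7 and the carbon of its methyl group. C7 keeps its methyl group and is the carbonyl carbon of the amide, with O4 as the carbonyl oxygen. On the product side, C9-N3 is a new bond and C9-O4 is gone. C7-N3 drops to a single bond, and O4-C7 rises to a double bond. O4 is bonded to two carbons in the reactant and to C7 alone in the product. C9 passes from O4 to N3, two atoms that are bonded to C7 on both sides of the step.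

Reaction energies are differences between the reactant and the product, each at its lowest located minimum; all energies are electronic energies in the gas phase; both levels are run on one set of geometries, from B3LYP-D3(BJ)/def2-SVP. This step's reaction energy reads -23.6 kcal/mol at B3LYP-D3(BJ)/def2-SVP and -21.8 kcal/mol at B3LYP-D3(BJ)/def2-TZVP: a shift of +1.8 kcal/mol. In this class, with 151 steps counted, the median shift is +1.0 kcal/mol and eight of ten fall between +0.2 kcal/mol and +1.6 kcal/mol; among those counted, this step lies over that span. For a further step in this class, add 1.0 kcal/mol to its reaction energy at B3LYP-D3(BJ)/def2-SVP to estimate the one at B3LYP-D3(BJ)/def2-TZVP; 0.8 kcal/mol is the margin, that span's farthest reach from its median; the margin is on the shift between the two levels alone, not on how accurate either level is. Worked on this step, -23.6 kcal/mol plus 1.0 kcal/mol makes -22.6 kcal/mol, against -21.8 kcal/mol at B3LYP-D3(BJ)/def2-TZVP, 0.8 kcal/mol away, inside the margin; a step beyond the span's end nearer the median can still lie inside the margin, which is the span's longer side.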